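At the reactant end of the path, before any bond has started to change, there is a single molecule, and the step as drawn is `c1cncc([C:9]([CH:4]=[CH2:5])=[N+:8]=[N-:1])c1>>c1cncc([C:9]2=[CH:4][CH2:5][N:1]=[N:8]2)c1`. The step drawn here, read from left to right, is a 1,5-electrocyclisation of a vinyldiazo compound to a 3H-pyrazole.

What does the reactant hold at its reacting atoms? Its central carbon is C9, which carries three groups. The diazo group is attached through N8, with N1 at its outer end. The vinyl group is attached through C4, with C5 at its outer end. The third group is a pyridine ring, joined through a ring carbon that is separated from the ring nitrogen by one further carbon. N8 bears a formal positive charge and N1 a formal negative charge. C4 bears one hydrogen, and C5 is a methylene end with two. Read along the molecule, C5, C4, C9, N8 and N1 make an unbranched chain of five atoms.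

Which new bond does the product need? The two ends of that chain are joined: C5-N1 forms. It is the one new bond in the drawing, and the drawing has no bond that breaks. The product, `[CH:4]1=[C:9](c2cccnc2)[N:8]=[N:1][CH2:5]1`, therefore holds a five-membered ring of C9, C4, C5, N1 and N8, in addition to the pyridine ring.

What happens to the bonds between the chain ends? C5-C4 drops to a single bond. C4-C9 rises to a double bond, and C9-N8 drops to a single bond. The carbon-carbon double bond thus stands one position along the chain, and includes the carbon that carries the pyridine ring. N8-N1 is drawn as a double bond on both sides. The two formal charges of the reactant are absent from the drawn product.

What sits on the ring atoms of the product? C9 keeps the pyridine ring and stands between C4 and N8. C4 keeps its one hydrogen. C5 is a ring methylene between C4 and N1. N1 and N8 carry neither hydrogen nor any group. The pyridine ring is thus the one substituent on the new ring, and its own atoms carry no labels in the reaction.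

A bond's progress is the share made of its change in Wiberg bond order from end to end of the path; the energies, electronic, in the gas phase, at B3LYP-D3(BJ)/def2-SVP, count from the minimum at the reactant end of the path. This step's barrier is 23.9 kcal/mol and its reaction energy -8.2 kcal/mol. The saddle point in numbers: C5-N1 2.19 Å (bond order 0.44). There the forming bond has come 39% of its way; in its class, 58 steps computed alike, the median is 41% and eight of ten lie between 38% and 43%: this step lies at the lower edge of that span, within a point of its end. Of these steps the half with a reaction energy of -2.4 kcal/mol or under has its saddle points at a median of 40%, the other half at 42%: in this class the bonds have come less far at the saddle points of the steps with the lower reaction energies; this step is of the half with the lower reaction energies. Three classes computed alike, in the order of their median reaction energies, each with that median and with the median of how far the bonds have come at its saddle points: a loss of carbon dioxide from a dioxazolone to an isocyanate (the Lossen type), 65 steps: -46.0 kcal/mol, 45%; a [3,3]-sigmatropic rearrangement of an allylic cyanate or thiocyanate to an isocyanate or isothiocyanate, 162 steps: -29.8 kcal/mol, 38%; this step's class, 58 steps: -2.4 kcal/mol, 41%. Eight of ten or more of the steps of this step's class keep within 3 points of its median; allow for as much on a next step of the class; less far the lower that next step's reaction energy. With the geometries unchanged, a better level, ωB97M-V/def2-TZVP, gives this step a reaction energy of -15.2 kcal/mol. At ωB97M-V/def2-TZVP the median reaction energy for this step's class would be about -9 kcal/mol in place of -2.4 kcal/mol.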